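`C[C@@:5]12CC[C@@H:2]([CH:1]=[N:7]1)[N:8]=[N:3]2>>C[C:5]1=[N:7][CH:1]=[CH:2]CC1.[N:8]#[N:3]`

`C[C@@:5]12C[C@@H](C(F)(F)C(F)(F)F)[C@@H:2]([CH:1]=[N:7]1)[N:8]=[N:3]2>>C[C:5]1=[N:7][CH:1]=[CH:2][C@H](C(F)(F)C(F)(F)F)C1.[N:8]#[N:3]`

One class holds both reactions shown: taken from left to right as drawn, either one is a retro-Diels-Alder loss of dinitrogen from the bridged adduct of an azine and an alkene or allene.

The hydrogen member and the pentafluoroethyl member share one labelled core. On the left-hand side of each stands a single bicyclic molecule with C5 and C2 as its bridgeheads, and C5 carries a methyl group. Three bridges of two atoms each join the bridgeheads: C1 and N7, linked by a double bond; N3 and N8, also linked by a double bond; and a bridge of two ring carbons. The right-hand side of each holds two molecules: dinitrogen and a six-membered ring with one nitrogen atom. The same bonds change in both reactions. C5-N3 breaks and N8-C2 breaks, and N3-N8 rises to a triple bond in the dinitrogen molecule. In the ring, C5-N7 rises to a double bond, C2-C1 rises to a double bond, and C1-N7 drops to a single bond. The one changed group stands on the bridge of two ring carbons. The ring carbon bonded to C2 carries a pentafluoroethyl group in the pentafluoroethyl member and a hydrogen atom in its place in the hydrogen member. On the left-hand side and on the right-hand side alike, this carbon is next to C2 and is separated from C5 by one methylene carbon.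

Reaction energies are ranked with their signs, the more negative being the lower, and not ranked at 1.0 kcal/mol or less apart; neither the kind of energy nor the medium changes: each number is an electronic reaction energy in the gas phase; right-hand side less left-hand side, taken between the separate, relaxed molecules of the two sides: that is either member's reaction energy; the four numbers rest on the structures optimised at B3LYP-D3(BJ)/def2-SVP.

At B3LYP-D3(BJ)/def2-SVP, -31.6 kcal/mol is computed as the reaction energy of the hydrogen member, -32.3 kcal/mol as that of the pentafluoroethyl member, 0.7 kcal/mol from each other: no lower member is named.

Taken at B3LYP-D3(BJ)/def2-TZVP, the reaction energy is -37.2 kcal/mol in the hydrogen member's case and -38.4 kcal/mol in the pentafluoroethyl member's; the pentafluoroethyl member's reaction energy is the lower of the two, by 1.2 kcal/mol.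

The pentafluoroethyl member's reaction energy less the hydrogen member's equals the energy of an exchange on paper, in which the pentafluoroethyl member's reaction runs forwards and the hydrogen member's backwards.

On going from B3LYP-D3(BJ)/def2-SVP to B3LYP-D3(BJ)/def2-TZVP the reaction energy of the hydrogen member shifts by -5.6 kcal/mol, the one of the pentafluoroethyl member by -6.1 kcal/mol; the difference reads -0.7 kcal/mol at B3LYP-D3(BJ)/def2-SVP and -1.2 kcal/mol at B3LYP-D3(BJ)/def2-TZVP and so changes by 0.5 kcal/mol.

In this class, where 416 pairs of 385 reactions are counted, the median sizes are 5.7 kcal/mol for the shift of a reaction energy and 0.2 kcal/mol for the change of a difference; in eight pairs out of ten the change stays at 0.5 kcal/mol or less; a lower member is named at B3LYP-D3(BJ)/def2-SVP in 191 pairs; at B3LYP-D3(BJ)/def2-TZVP that member stays lower in 182, gives way in none, and the call is too close in 9; the pairs counted for the class include this pair.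

For a pair of the class that was not counted, the difference at B3LYP-D3(BJ)/def2-TZVP can be put equal to the one at B3LYP-D3(BJ)/def2-SVP, a rule that is off by 0.5 kcal/mol or less eight times out of ten; the ranking is kept in 182 of 191 ranked pairs; for a single reaction energy the median shift is 5.7 kcal/mol: at least twice a difference's 0.2 kcal/mol; what is measured is the change of level, not the error of either level.

This pair's own difference changes by 0.5 kcal/mol between the two settings, within the rule's 0.5 kcal/mol; the call is too close at B3LYP-D3(BJ)/def2-SVP; at B3LYP-D3(BJ)/def2-TZVP the lower reaction energy belongs to the pentafluoroethyl member.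

How often such an estimate holds was counted on some computed cases of the class; for further cases it may hold less often.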